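`CCC[CH2:1][CH2:9][O:3][C:7](SC)=[S:4]`

Exam question: what is "the barrier" of this step, and what number does it take once its starting point, level and medium are named?

C9 is a methylene carbon that carries the oxygen O3. O3 links it to C7, the carbon of a thiocarbonyl group, and C7 also bears a methylthio group beside its doubly bonded sulfur S4. The neighbouring carbon C1 carries the propyl chain and the hydrogen H1. The reaction as drawn is `CCC[CH2:1][CH2:9][O:3][C:7](SC)=[S:4]>>CCC[CH:1]=[CH2:9].CS[C:7](=[O:3])[SH:4]`. The step drawn here, read from left to right, is a Chugaev elimination.

Reading across the arrow, the H1-S4 bond forms, while the H1-C1 bond and the C9-O3 bond break. C1-C9 rises to a double bond, O3-C7 rises to a double bond, and C7-S4 drops to a single bond. The products are an alkene, with its double bond between C1 and C9, and a second molecule in which the former H1 stands on S4 and C7 carries O3 as a carbonyl oxygen. At the transition state the reacting atoms form a ring of six atoms.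

How high is that saddle point? From which point on the energy scale is it counted? What do other levels make of the same geometries, what do continuum media change, and where does the step end?

The convention comes first: barriers are counted from the reactant at its lowest located minimum; unless something else is named they are given in electronic energy, in the gas phase, at ωB97M-V/def2-TZVP//B3LYP-D3(BJ)/def2-SVP. On that footing, the calculation finds a barrier of 44.8 kcal/mol in electronic energy above the reactant at its lowest located minimum at ωB97M-V/def2-TZVP//B3LYP-D3(BJ)/def2-SVP in the gas phase.

One molecule enters the step, and the path has a minimum at its reactant end, which is a starting point of its own. From that minimum, the computed step has a barrier of 44.8 kcal/mol in electronic energy above the minimum at the reactant end of the path at ωB97M-V/def2-TZVP//B3LYP-D3(BJ)/def2-SVP in the gas phase.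

Now the level of theory, with the structures left untouched: with the saddle point and the minima on both sides kept as optimised at B3LYP-D3(BJ)/def2-SVP, the barrier in electronic energy above the reactant at its lowest located minimum in the gas phase comes to 38.8 kcal/mol at B3LYP-D3(BJ)/def2-SVP, 45.7 kcal/mol at M06-2X/6-311+G(d,p), 41.4 kcal/mol at PBE0-D3(BJ)/def2-SVP and 44.8 kcal/mol at ωB97M-V/def2-TZVP. How far do two of these levels stand from the level of the geometry itself? Set against B3LYP-D3(BJ)/def2-SVP, PBE0-D3(BJ)/def2-SVP//B3LYP-D3(BJ)/def2-SVP raises the barrier, counted from the reactant at its lowest located minimum, by 2.6 kcal/mol, both in electronic energy in the gas phase. Set against B3LYP-D3(BJ)/def2-SVP, M06-2X/6-311+G(d,p)//B3LYP-D3(BJ)/def2-SVP raises the barrier, counted from the reactant at its lowest located minimum, by 6.9 kcal/mol, both in electronic energy in the gas phase.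

Two media remain, each treated with two continuum models. Going from the gas phase to a conductor-like polarizable continuum model of acetonitrile at B3LYP-D3(BJ)/def2-SVP, in electronic energy, lowers the barrier, counted from the reactant at its lowest located minimum, by 1.6 kcal/mol, and going from the gas phase to the SMD (solvation model based on density) continuum model of acetonitrile at B3LYP-D3(BJ)/def2-SVP, in electronic energy, lowers the barrier, counted from the reactant at its lowest located minimum, by 1.4 kcal/mol. Going from the gas phase to a conductor-like polarizable continuum model of toluene at B3LYP-D3(BJ)/def2-SVP, in electronic energy, moves the barrier, counted from the reactant at its lowest located minimum, by 0.9 kcal/mol, which counts as about the same, and going from the gas phase to the SMD (solvation model based on density) continuum model of toluene at B3LYP-D3(BJ)/def2-SVP, in electronic energy, moves the barrier, counted from the reactant at its lowest located minimum, by 0.4 kcal/mol, which counts as about the same.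

Where does the step lead? The path has a 7.0 kcal/mol reaction energy in electronic energy between the minima at the two ends of the path at B3LYP-D3(BJ)/def2-SVP in the gas phase. The step has a 7.6 kcal/mol reaction energy in electronic energy between the minima at the two ends of the path at ωB97M-V/def2-TZVP//B3LYP-D3(BJ)/def2-SVP in the gas phase.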